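The reactant `C[C@H]1OC(=O)CC=C1c1cccc([N+](=O)[O-])c1` is a six-membered lactone, and with labels it reads `C[C@H:8]1[O:4][C:3](=O)[CH2:2][CH:7]=[C:9]1c1cccc([N+](=O)[O-])c1`. The ring runs from the carbonyl carbon C3 through the ring oxygen O4 to C8, then on through C9 and C7 to the methylene carbon C2, which closes back onto C3. C8 carries a methyl group and one hydrogen and is a stereocentre. C9 carries the nitrophenyl group and is joined to C7 by the ring double bond. C8 and O4 are the two ends of one breaking bond, and C2 and C3 are the two ends of the other.

Two bonds break: C2-C3 and C8-O4. Carbon dioxide `O=[C:3]=[O:4]` leaves the ring, and in it O4-C3 rises to a double bond. The remaining four carbons, C2, C7, C9 and C8, become a diene: C2-C7 and C9-C8 each rise to a double bond, and C7-C9 drops to a single bond. The two paths share this list of bonds and part in the geometry of the new C9-C8 double bond. The Z-alkene `[CH2:2]=[CH:7]/[C:9](=[CH:8]/C)c1cccc([N+](=O)[O-])c1` has the methyl group cis to the nitrophenyl group across that bond, and the E-alkene `[CH2:2]=[CH:7]/[C:9](=[CH:8]\C)c1cccc([N+](=O)[O-])c1` has the methyl group cis to C7. For the Z-alkene, the whole change is `C[C@H:8]1[O:4][C:3](=O)[CH2:2][CH:7]=[C:9]1c1cccc([N+](=O)[O-])c1>>C/[CH:8]=[C:9](\c1cccc([N+](=O)[O-])c1)[CH:7]=[CH2:2].O=[C:3]=[O:4]`.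

The forecaster reasoned that the difference between the barriers would come down to where the methyl group stands in the transition state. The forecaster pictured the methyl group on the E-alkene path pointing inward over the ring, toward the inner hydrogen of the forming diene. On the Z-alkene path it would point outward and lie beside the nitrophenyl group. The forecaster reasoned that the nitrophenyl ring could twist aside from a neighbouring methyl. An inward methyl was thought to be the costlier placement. The aryl group on C9 would not change that. The forecaster assumed that the nitro group and the consumed ester group would act alike on both paths. The forecaster thought that the electronic part of the two barriers would be essentially common. The forecaster expected that the Z-alkene path would have the lower barrier. It also guessed a value for the gap.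

What follows is electronic energy at ωB97M-V/def2-TZVP on geometries from B3LYP-D3(BJ)/def2-SVP in the gas phase wherever nothing else is named, with each barrier counted from the reactant at its lowest located minimum. As to which path has which barrier, the blind forecast that the Z-alkene path would have the lower barrier holds: the barrier in electronic energy above the reactant at its lowest located minimum at ωB97M-V/def2-TZVP//B3LYP-D3(BJ)/def2-SVP in the gas phase on the E-alkene path, 50.3 kcal/mol, is higher than that on the Z-alkene path, 42.3 kcal/mol. The barrier in electronic energy above the reactant at its lowest located minimum at ωB97M-V/def2-TZVP//B3LYP-D3(BJ)/def2-SVP in the gas phase of the E-alkene path lies 8.0 kcal/mol above that of the Z-alkene path. For the size of that gap, the blind forecast of 1.5 kcal/mol for the gap by which the Z-alkene path would lie below the other, both barriers taken in electronic energy above the reactant at its lowest located minimum at ωB97M-V/def2-TZVP//B3LYP-D3(BJ)/def2-SVP in the gas phase, came out 6.5 kcal/mol too small. The Z-alkene path is favoured over the E-alkene path, of the paths computed.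

How far has each breaking bond stretched at the top of each path? Charges are IAO charges and bond orders are Wiberg bond orders in the IAO basis, at B3LYP-D3(BJ)/def2-SVP. The lengths come as a pair for each path, the two breaking bonds side by side. The computed saddle point of one path has lengths of 1.77 Å for C2-C3 and 2.20 Å for C8-O4 at the Z-alkene transition state, and at the Z-alkene transition state, C8-O4 is further along than C2-C3. Its counterpart has lengths of 1.81 Å for C2-C3 and 2.19 Å for C8-O4 at the E-alkene transition state, and C8-O4 is further along than C2-C3 at the E-alkene transition state. The transition state is central in both paths.

What tells the two saddle points apart? Among the distances and charges, the two paths are about the same in the C8-O4 distance, the charge on C2, the charge on C8, the charge on O4 and the charge on C3, all at the transition state. For the other breaking bond, C2-C3 at the E-alkene transition state, 1.81 Å, is longer than that bond at the Z-alkene transition state, 1.77 Å.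

The same comparison can be made at the product end of each path, once the diene and carbon dioxide have separated: the reaction energy in electronic energy between the separate, relaxed molecules of the two sides at ωB97M-V/def2-TZVP//B3LYP-D3(BJ)/def2-SVP in the gas phase on the Z-alkene path, 2.8 kcal/mol, is lower than that on the E-alkene path, 4.3 kcal/mol. Last comes the pair of barriers from the geometry optimisations themselves: the barrier in electronic energy above the reactant at its lowest located minimum at B3LYP-D3(BJ)/def2-SVP in the gas phase on the Z-alkene path, 37.1 kcal/mol, is lower than that on the E-alkene path, 44.5 kcal/mol.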